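`COC(=O)[C:8](C(=O)OC)=[S+:6][O-:3].FC(F)(F)[C:9]#[CH:5]`

Notes to self on one saddle point, and on what I mean when I write down "the barrier". The ring of atoms in which the bonds change has five members: C8, S6, O3, C5 and C9. The reaction as drawn is `COC(=O)[C:8](C(=O)OC)=[S+:6][O-:3].FC(F)(F)[C:9]#[CH:5]>>COC(=O)[C:8]1(C(=O)OC)[S:6][O:3][CH:5]=[C:9]1C(F)(F)F`. As drawn, from left to right, this step is a 1,3-dipolar cycloaddition of a sulfine (a thiocarbonyl oxide) to an alkyne.

Reading the structures: C8 carries two ester groups and is double-bonded to S6, and S6 carries O3. S6 has the positive formal charge and O3 the negative one. On the alkyne, C9 bears the trifluoromethyl group and C5 bears the hydrogen. Two bonds form, C8-C9 and O3-C5, while C8-S6 drops to a single bond and C5-C9 drops from a triple to a double bond. The two molecules end up as one ring. How high is the saddle point above the start? Which kind of energy do I quote, and counted from where?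

For everything below, the level is ωB97M-V/def2-TZVP//B3LYP-D3(BJ)/def2-SVP in the gas phase, the energies are given in electronic energy and a barrier is counted from the separated molecules, unless something else is named. On that footing the step has a barrier of 21.5 kcal/mol in electronic energy above the separated molecules at ωB97M-V/def2-TZVP//B3LYP-D3(BJ)/def2-SVP in the gas phase.

Now I go through the kinds of energy, one at a time. Adding zero-point energy gives a barrier of 22.1 kcal/mol in electronic energy with zero-point energy above the separated molecules at ωB97M-V/def2-TZVP//B3LYP-D3(BJ)/def2-SVP in the gas phase. Going from electronic energy to electronic energy with zero-point energy at B3LYP-D3(BJ)/def2-SVP in the gas phase moves the barrier, counted from the separated molecules, by 0.6 kcal/mol: the two values count as about the same. The enthalpy comes next, with a barrier of 21.7 kcal/mol in enthalpy above the separated molecules at ωB97M-V/def2-TZVP//B3LYP-D3(BJ)/def2-SVP in the gas phase. Going from electronic energy to enthalpy at B3LYP-D3(BJ)/def2-SVP in the gas phase moves the barrier, counted from the separated molecules, by 0.2 kcal/mol: the two values count as about the same.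

The free energy of activation is the difference in Gibbs free energy between the transition state and its starting point, the quantity that enters a rate constant. Here the step has a barrier of 35.3 kcal/mol in free energy (harmonic, 1 atm) above the separated molecules at ωB97M-V/def2-TZVP//B3LYP-D3(BJ)/def2-SVP in the gas phase. Going from electronic energy to free energy (harmonic, 1 atm) at B3LYP-D3(BJ)/def2-SVP in the gas phase raises the barrier, counted from the separated molecules, by 13.8 kcal/mol. The standard state is one setting within this kind of energy, and changing it gives a barrier of 33.4 kcal/mol in free energy (harmonic, 1 M) above the separated molecules at ωB97M-V/def2-TZVP//B3LYP-D3(BJ)/def2-SVP in the gas phase. The treatment of low modes is another, and it gives a barrier of 36.0 kcal/mol in free energy (low modes after Grimme, 1 atm) above the separated molecules at ωB97M-V/def2-TZVP//B3LYP-D3(BJ)/def2-SVP in the gas phase. With both settings changed, the step has a barrier of 34.1 kcal/mol in free energy (low modes after Grimme, 1 M) above the separated molecules at ωB97M-V/def2-TZVP//B3LYP-D3(BJ)/def2-SVP in the gas phase.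

Next comes the zero of the count. The two partners can also form a complex, and that complex is a starting point of its own. Counted from there, the step has a barrier of 26.6 kcal/mol in electronic energy above the complex of the two partners at ωB97M-V/def2-TZVP//B3LYP-D3(BJ)/def2-SVP in the gas phase. The same saddle point also carries a barrier of 25.6 kcal/mol in enthalpy above the complex of the two partners at ωB97M-V/def2-TZVP//B3LYP-D3(BJ)/def2-SVP in the gas phase. For the free energy, the calculation has a barrier of 29.2 kcal/mol in free energy (harmonic, 1 atm) above the complex of the two partners at ωB97M-V/def2-TZVP//B3LYP-D3(BJ)/def2-SVP in the gas phase.

How far apart do the two zeros lie at the geometry level? Counted from the complex of the two partners the barrier in electronic energy at B3LYP-D3(BJ)/def2-SVP in the gas phase is 8.8 kcal/mol higher than counted from the separated molecules. The depth of the complex is no sharp number here: in a double-zeta basis close partners borrow each other's basis functions, and that lowers both the complex and the transition state by a few kcal/mol against the separated molecules.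

That leaves the far end of the path, the closed ring. The step has a -54.1 kcal/mol reaction energy in electronic energy between the minima at the two ends of the path at ωB97M-V/def2-TZVP//B3LYP-D3(BJ)/def2-SVP in the gas phase. The geometry level gives a -62.3 kcal/mol reaction energy in electronic energy between the minima at the two ends of the path at B3LYP-D3(BJ)/def2-SVP in the gas phase.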